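`CC(C)[C:5]1=[C:8](C(F)(F)F)[CH2:1][N:2]=[N:6][CH2:4]1`

One group is swapped: C5 carries an isopropyl group in `CC(C)[C:5]1=[C:8](C(F)(F)F)[CH2:1][N:2]=[N:6][CH2:4]1` and an acetoxymethyl group in `CC(=O)OC[C:5]1=[C:8](C(F)(F)F)[CH2:1][N:2]=[N:6][CH2:4]1`. Everything else on the drawing stays put. Both are six-membered rings with a double bond between C5 and C8, a trifluoromethyl group on C8, and two methylene carbons, C1 and C4, joined through the nitrogen pair N2 and N6. The reaction of the isopropyl member is `CC(C)[C:5]1=[C:8](C(F)(F)F)[CH2:1][N:2]=[N:6][CH2:4]1>>CC(C)[C:5]([C:8](C(F)(F)F)=[CH2:1])=[CH2:4].[N:2]#[N:6]`, and that of the acetoxymethyl member is `CC(=O)OC[C:5]1=[C:8](C(F)(F)F)[CH2:1][N:2]=[N:6][CH2:4]1>>CC(=O)OC[C:5]([C:8](C(F)(F)F)=[CH2:1])=[CH2:4].[N:2]#[N:6]`. Two bonds break, C1-N2 and C4-N6, and the two nitrogens leave as dinitrogen. N2-N6 rises to a triple bond, C1-C8 rises to a double bond, C5-C4 rises to a double bond, and C8-C5 drops to a single bond, so what remains is a diene still bearing the swapped group on C5.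

That puts the change directly on a reacting atom: C5 itself changes its bonds to both C8 and C4. C4 is bonded to C5, while C1 is reached through C8. Anyone choosing between these two substrates has three questions. What does the swap do to the barrier? Does it touch C4-N6, on the carbon bonded to C5, in a way that C1-N2 does not show? And where does the step end?

Start with the barrier. Barriers are counted from the reactant at its lowest located minimum; unless something else is named they are given in electronic energy, in the gas phase, at ωB97M-V/def2-TZVP//B3LYP-D3(BJ)/def2-SVP. For the swap on C5, from the isopropyl member to the acetoxymethyl member the barrier in electronic energy above the reactant at its lowest located minimum at ωB97M-V/def2-TZVP//B3LYP-D3(BJ)/def2-SVP in the gas phase goes down by 1.1 kcal/mol, from 13.6 kcal/mol to 12.5 kcal/mol.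

Now the two transition states, one member at a time. By bond order is meant the Wiberg bond order in the IAO basis, by charge the IAO charge, at B3LYP-D3(BJ)/def2-SVP. Take C4-N6 and set it beside C1-N2. Has one of the two bonds gone further with isopropyl on C5? In the calculation, C4-N6 and C1-N2 are about equally far along at the transition state of the isopropyl member. And with acetoxymethyl on C5? Here C4-N6 and C1-N2 are about equally far along at the transition state of the acetoxymethyl member.

Beyond those two bonds, the transition states can be compared on overall progress and on charge. Side by side, the two members are about the same in the mean share of their change in bond order that the two breaking bonds have made, the charge on C1, the charge on C4, the charge on N6, the charge on N2 and the synchronicity, all at the transition state.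

Where does the step end? Both members give off dinitrogen and open to their dienes. Comparing the two ends of the step, the reaction energy in electronic energy between the separate, relaxed molecules of the two sides at ωB97M-V/def2-TZVP//B3LYP-D3(BJ)/def2-SVP in the gas phase for the isopropyl member, -34.4 kcal/mol, is higher than that for the acetoxymethyl member, -36.6 kcal/mol.

Back at the barriers, the barrier in electronic energy above the reactant at its lowest located minimum at B3LYP-D3(BJ)/def2-SVP in the gas phase for the isopropyl member, 10.7 kcal/mol, and that for the acetoxymethyl member, 10.2 kcal/mol, are about the same.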